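In the reaction `C/[N+:7]([CH2-:9])=[CH:2]\C#N.N#CC[CH:4]=[CH2:1]>>C[N:7]1[CH2:9][CH2:1][C@H:4](CC#N)[C@H:2]1C#N`, the groups on and next to the reacting atoms can be read off at once: C2 bears a cyano group and one hydrogen, N7 bears a methyl group, and C9 bears two hydrogens and nothing else. The first reactant carries formal charges as drawn, plus on N7 and minus on C9, and N7 is doubly bonded to C2, so C2, N7 and C9 make up a three-atom chain with nitrogen at its centre. The second reactant, `[CH2:1]=[CH:4]CC#N`, carries no formal charge. Its double bond joins C4 to the terminal C1. C1 bears two hydrogens, while C4 bears one hydrogen and a cyanomethyl group. Two cyano groups therefore stand near the reacting atoms: one directly on C2 and one a single methylene group away from C4.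

The two ends of the chain can meet the two ends of the double bond in two ways, so which carbon meets which? The product `C[N:7]1[CH2:9][CH2:1][C@H:4](CC#N)[C@H:2]1C#N` answers that as drawn: C2 is bonded to C4, and C9 is bonded to C1. Two bonds form in the same step. C2-C4 forms, C9-C1 forms and C4-C1 drops to a single bond. The product has a five-membered ring of N7, C9, C1, C4 and C2, with the methyl group on N7, the cyano group on C2 and the cyanomethyl group on C4. The two substituents with cyano groups thus stand on neighbouring ring carbons. The formal charges are gone as drawn, N7 has three single bonds, and C2 and C4 are drawn as stereocentres. The transition state of this step has the exo shape.

Each number in a solvent rests on single points at the gas-phase geometries, in electronic energy at B3LYP-D3(BJ)/def2-SVP, and is set against the gas phase; the barrier is counted from the complex of the two partners; up to 0.5 kcal/mol counts as about the same. The calculation gives a barrier of 5.3 kcal/mol in the gas phase for this step. In acetonitrile the conductor-like model raises the barrier by 0.2 kcal/mol and SMD raises it by 0.3 kcal/mol: both count as about the same as in the gas phase. In toluene the conductor-like model raises the barrier by 0.2 kcal/mol and SMD raises it by 0.3 kcal/mol: both count as about the same as in the gas phase. In the conductor-like model the barrier comes out about the same in acetonitrile and in toluene: 0.0 kcal/mol apart. C9 and C1 each carry two hydrogens in the reactants and in the product. The charges are IAO charges. The labelled atoms are C2, N7 and C9 of the chain and the doubly bonded carbons C4 and C1; at them C2-C4 forms, C9-C1 forms and C4-C1 drops to a single bond. At the transition state the labelled atoms bear 0.13 e less charge, signs aside, than at the reactant end of the path. Of every 100 steps computed alike whose labelled atoms bear over 0.10 e less charge, signs aside, at the transition state, acetonitrile in the conductor-like model lowers the barrier in 31, leaves it about the same in 36 and raises it in 33: this step is one of the 36 with about the same barrier; in SMD acetonitrile leaves this step's barrier about the same.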